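`FC(F)(F)c1cccc[n:3]1.FC(F)(F)[C:9](=[O:1])[O:6][OH:5]`

In the pyridine, the ring nitrogen N3 has a trifluoromethyl group on the neighbouring ring carbon. In the peracid, a second trifluoromethyl group stands on C9, which also bears the carbonyl oxygen O1 and the peroxide oxygen O6. O6 is joined to O5, and O5 carries H5. The step is drawn as `FC(F)(F)c1cccc[n:3]1.FC(F)(F)[C:9](=[O:1])[O:6][OH:5]>>FC(F)(F)c1cccc[n+:3]1[O-:5].FC(F)(F)[C:9]([OH:1])=[O:6]`. The step drawn here, read from left to right, is an oxidation of a pyridine at nitrogen to its N-oxide by a peracid.

Setting the two sides against each other, two bonds form, N3-O5 and H5-O1, and two break, O5-H5 and O5-O6. O5 thus ends on N3, and H5 ends on O1. C9-O1 drops to a single bond and O6-C9 rises to a double bond in the same step, so O6 is the carbonyl oxygen of the acid on the right. The saddle point and the minima on both sides were optimised at B3LYP-D3(BJ)/def2-SVP in the gas phase, and each other level here is a single point on those geometries. How high is the barrier at each level? What does going from the geometry's own level to each of the others do to it? Unless the sentence names something else, read every energy as electronic energy at B3LYP-D3(BJ)/def2-SVP in the gas phase and every barrier as measured from the separated molecules.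

The names of two levels begin like that of the geometry's own level, and these come first. One of them keeps its basis set. From B3LYP-D3(BJ)/def2-SVP to B3LYP/def2-SVP//B3LYP-D3(BJ)/def2-SVP the barrier, counted from the separated molecules, rises by 3.4 kcal/mol; both barriers are in electronic energy in the gas phase. The other changes the basis set. From B3LYP-D3(BJ)/def2-SVP to B3LYP/6-31G(d)//B3LYP-D3(BJ)/def2-SVP the barrier, counted from the separated molecules, rises by 2.7 kcal/mol (this shift includes the effect of dropping the dispersion correction); both barriers are in electronic energy in the gas phase. The remaining three levels share one basis set, each with a functional of its own. From B3LYP-D3(BJ)/def2-SVP to PBE0-D3(BJ)/def2-TZVP//B3LYP-D3(BJ)/def2-SVP the barrier, counted from the separated molecules, rises by 6.2 kcal/mol; both barriers are in electronic energy in the gas phase. Next, from B3LYP-D3(BJ)/def2-SVP to ωB97X-D/def2-TZVP//B3LYP-D3(BJ)/def2-SVP the barrier, counted from the separated molecules, rises by 10.9 kcal/mol; both barriers are in electronic energy in the gas phase. Last, from B3LYP-D3(BJ)/def2-SVP to M06-2X/def2-TZVP//B3LYP-D3(BJ)/def2-SVP the barrier, counted from the separated molecules, rises by 14.7 kcal/mol; both barriers are in electronic energy in the gas phase.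

Now the barriers themselves, in the same order of levels. The reference value is a barrier of 8.2 kcal/mol at B3LYP-D3(BJ)/def2-SVP in the gas phase, in electronic energy, above the separated molecules. The two levels with the related names give a barrier of 11.6 kcal/mol at B3LYP/def2-SVP//B3LYP-D3(BJ)/def2-SVP in the gas phase, in electronic energy, above the separated molecules and a barrier of 10.9 kcal/mol at B3LYP/6-31G(d)//B3LYP-D3(BJ)/def2-SVP in the gas phase, in electronic energy, above the separated molecules. The three levels with the common basis set open with a barrier of 14.4 kcal/mol at PBE0-D3(BJ)/def2-TZVP//B3LYP-D3(BJ)/def2-SVP in the gas phase, in electronic energy, above the separated molecules. Next comes a barrier of 19.1 kcal/mol at ωB97X-D/def2-TZVP//B3LYP-D3(BJ)/def2-SVP in the gas phase, in electronic energy, above the separated molecules, and the last of them gives a barrier of 22.9 kcal/mol at M06-2X/def2-TZVP//B3LYP-D3(BJ)/def2-SVP in the gas phase, in electronic energy, above the separated molecules.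

What do the same levels give for the two sides of the step? The reference value is a reaction energy of -26.0 kcal/mol at B3LYP-D3(BJ)/def2-SVP in the gas phase, in electronic energy, between the separate, relaxed molecules of the two sides. The two related names give a reaction energy of -25.3 kcal/mol at B3LYP/def2-SVP//B3LYP-D3(BJ)/def2-SVP in the gas phase, in electronic energy, between the separate, relaxed molecules of the two sides and a reaction energy of -22.1 kcal/mol at B3LYP/6-31G(d)//B3LYP-D3(BJ)/def2-SVP in the gas phase, in electronic energy, between the separate, relaxed molecules of the two sides. The common basis set opens with a reaction energy of -25.4 kcal/mol at PBE0-D3(BJ)/def2-TZVP//B3LYP-D3(BJ)/def2-SVP in the gas phase, in electronic energy, between the separate, relaxed molecules of the two sides. Next comes a reaction energy of -23.6 kcal/mol at ωB97X-D/def2-TZVP//B3LYP-D3(BJ)/def2-SVP in the gas phase, in electronic energy, between the separate, relaxed molecules of the two sides, and the last of the three gives a reaction energy of -22.8 kcal/mol at M06-2X/def2-TZVP//B3LYP-D3(BJ)/def2-SVP in the gas phase, in electronic energy, between the separate, relaxed molecules of the two sides.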